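Read the drawing for the groups on and next to the reacting atoms: `C[c:7]1o[cH:4][c:5](N)[c:1]1N>>C[C:7]12O[CH:4]1[C:5](N)=[C:1]2N`. This step is classed by the bonds that change in it: a carbon-carbon bond forms, an aromatic carbon-carbon bond becomes a double bond, two aromatic carbon-carbon bonds become single bonds and two aromatic carbon-oxygen bonds become single bonds; the other members are steps that start from one molecule, taken from a public data set and computed anew, that share this pattern. In the steps of one class the same bonds change and the same ones share an atom; the members have at most 10 non-hydrogen atoms.

What do you find at the reacting atoms? The reactant is a furan, a five-membered ring of one oxygen and four carbons. C7 carries a methyl group and C4 carries a hydrogen, and these two carbons are the ones bonded to the ring oxygen. Next to them stand C1, bonded to C7, and C5, bonded to C4, and each of these carries an amino group.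

Which bonds change? C7 and C4 have no bond between them in the reactant, and C7-C4 forms across the ring. C7-C1 drops to a single bond, C5-C4 drops to a single bond, and C1-C5 rises to a double bond.

What is new in the product? You now have two rings sharing C7-C4: a three-membered ring of the oxygen, C7 and C4, and a four-membered ring of C7, C4, C5 and C1. C7 now bears its methyl group, the oxygen, C4 and C1; C4 bears its hydrogen, the oxygen, C7 and C5; the amino groups stand on the two ends of the double bond.

The two barriers told here count from the minimum at the reactant end of the path; in this class one molecule passes through the saddle point; all at B3LYP-D3(BJ)/def2-SVP in the gas phase, the geometries and harmonic frequencies too. The energy that vibrations keep at absolute zero, the zero-point energy, differs between starting point and saddle point: that difference is added to the electronic barrier. This step has an electronic barrier of 93.2 kcal/mol; with zero-point energy it stands at 90.2 kcal/mol: a correction of -3.0 kcal/mol. The class is counted over 57 steps: their median correction is -2.8 kcal/mol, and four in five of them fall between -3.2 kcal/mol and -2.1 kcal/mol; the step told here lies inside that range. Taking 2.8 kcal/mol off the electronic barrier of each of these steps gave the one with zero-point energy to within 0.7 kcal/mol in at least four cases in five: the margin to keep. The rule's answer for this step is 90.4 kcal/mol, the calculated barrier 90.2 kcal/mol; they part by 0.2 kcal/mol: inside the margin.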